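Which bonds have to be made and which have to be broken can be read, atom by atom, from the labels in `C[C:8]#[N+:2][S-:9].C/[CH:6]=[N:3]/c1ccc(Cl)cc1>>C[C:8]1=[N:2][S:9][C@H:6](C)[N:3]1c1ccc(Cl)cc1`. As drawn, from left to right, this step is a 1,3-dipolar cycloaddition of a nitrile sulfide to an imine. The left side holds two separate molecules. The nitrile sulfide has a triple bond from C8 to N2 and a single bond from N2 to S9, with a formal positive charge on N2 and a formal negative charge on S9. A methyl group stands on C8, while N2 and S9 carry no substituent. The imine has a double bond between C6 and N3, drawn with the E configuration; C6 bears a methyl group and a hydrogen, and N3 bears a para-chlorophenyl group. The right side holds one molecule. Two bonds form: C8-N3 joins the nitrile carbon to the imine nitrogen, and S9-C6 joins the sulfur to the imine carbon. No atom pair loses its bond outright. C8-N2 is drawn as a triple bond on the left and as a double bond on the right, and N3-C6 drops to a single bond. The new bonds close a ring through C8, N2, S9, C6 and N3. The product carries no formal charges. C6 is a stereocentre in the product, drawn in one configuration. The two reaction energies told here are taken between the separate, relaxed molecules of the two sides, as the product side's energy less the reactant side's; everything here is at B3LYP-D3(BJ)/def2-SVP in the gas phase, the geometries and harmonic frequencies too; throughout this class two molecules become one; 298.15 K, every species an ideal gas at 1 atm. In electronic energy the reaction energy is -39.0 kcal/mol, in free energy -23.3 kcal/mol: this step's correction comes to +15.7 kcal/mol. +12.9 kcal/mol is the entropy term by itself: two freely moving molecules have become one, which trades translation and rotation for vibration; the remaining +2.8 kcal/mol of the correction comes from zero-point energy and thermal enthalpy. Over all 22,021 computed steps in which two molecules become one, whatever their class, none larger than 28 non-hydrogen atoms, the median correction is +18.1 kcal/mol, four in five from +16.1 kcal/mol to +19.7 kcal/mol; for a similar step of a class not counted here: add 18.1 kcal/mol to its electronic reaction energy; margin 2.0 kcal/mol. The margin is too narrow for some kinds of joining, though, whose correction is only about 15 kcal/mol. +17.5 kcal/mol is the median correction of 69 counted steps of this one class; four in five of them lie from +15.9 kcal/mol to +18.8 kcal/mol; the step told here stands under that range. The reaction energy in free energy of a further step of this class is estimated by its electronic reaction energy plus 17.5 kcal/mol, the margin being 1.6 kcal/mol (how far that range reaches from its median); neither margin says how accurate a reaction energy is at this level: each measures the spread of the correction. Worked on this step, the rule by the count of molecules gives -20.9 kcal/mol; computed: -23.3 kcal/mol; 2.4 kcal/mol apart, outside the count's margin of 2.0 kcal/mol. The class's rule yields -39.0 kcal/mol plus 17.5 kcal/mol, that is -21.5 kcal/mol, and leaves 1.8 kcal/mol to the computed -23.3 kcal/mol: outside the class's margin of 1.6 kcal/mol; the nearer estimate is the class's.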